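What do the drawn structures alone say? In `[CH2:5]=[CH:1][CH:9]=[O:7]` four atoms stand in a row: the methylene end C5, then C1, then the aldehyde carbon C9, then the oxygen O7. Double bonds are drawn at C5-C1 and at C9-O7. In `C1C[CH:8]=[CH:2]1` the double bond C2-C8 is part of a four-membered carbon ring, and each of its two carbons has a ring methylene group as neighbour.

The product `C1C[C@H:8]2[O:7][CH:9]=[CH:1][CH2:5][C@@H:2]12` tells what must happen. C5-C2 forms and O7-C8 forms. C5-C1 drops to a single bond, C9-O7 drops to a single bond, C2-C8 drops to a single bond, and C1-C9 rises to a double bond. The four-membered ring stays as drawn and now shares C2-C8 with a new ring that holds the oxygen. At the saddle point the reacting atoms form a ring of six atoms, and its shape is endo. The geometries of this saddle point and of the minima on both sides were optimised at B3LYP-D3(BJ)/def2-SVP in the gas phase; every other level enters as a single point on those geometries.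

A sceptic asks what a barrier for this step is worth while only one level has spoken. How large is the shift when another level is applied? Which way does each shift go? What belongs to the dispersion term alone?

An energy needs its convention: unless something else is named, an energy here is an electronic energy at B3LYP-D3(BJ)/def2-SVP in the gas phase, and a barrier is counted from the separated molecules.

The dispersion term comes up for question at the start: at B3LYP-D3(BJ)/def2-SVP, in electronic energy, the D3(BJ) dispersion term lowers the barrier, counted from the separated molecules, by 7.3 kcal/mol.

Next the same basis set is kept with another functional and its own dispersion term: in electronic energy in the gas phase, the change from B3LYP-D3(BJ)/def2-SVP to PBE0-D3(BJ)/def2-SVP//B3LYP-D3(BJ)/def2-SVP lowers the barrier, counted from the separated molecules, by 2.1 kcal/mol.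

Then a third functional, with one of its two basis sets: in electronic energy in the gas phase, the change from B3LYP-D3(BJ)/def2-SVP to M06-2X/6-31G(d)//B3LYP-D3(BJ)/def2-SVP raises the barrier, counted from the separated molecules, by 2.4 kcal/mol.

And with the other basis set: in electronic energy in the gas phase, the change from B3LYP-D3(BJ)/def2-SVP to M06-2X/def2-TZVP//B3LYP-D3(BJ)/def2-SVP raises the barrier, counted from the separated molecules, by 5.7 kcal/mol.

With the shifts told, how high does the barrier itself stand at each of these levels? The answer for this one saddle point is that, keeping the structures of the saddle point and of the minima on both sides as B3LYP-D3(BJ)/def2-SVP gave them, the barrier in electronic energy above the separated molecules in the gas phase is 13.9 kcal/mol at B3LYP-D3(BJ)/def2-SVP, 21.2 kcal/mol at B3LYP/def2-SVP, 16.3 kcal/mol at M06-2X/6-31G(d), 19.6 kcal/mol at M06-2X/def2-TZVP and 11.8 kcal/mol at PBE0-D3(BJ)/def2-SVP.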